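`CC(C)/[CH:2]=[S+:8]/[O-:1].C[C:5](C=O)=[CH2:9]`

How high is the barrier of this ring closure, and how far does the figure differ from one surrounding to another?

Let us begin with the ring of five reacting atoms at the saddle point, C2, S8, O1, C5 and C9, which this reaction brings together: `CC(C)/[CH:2]=[S+:8]/[O-:1].C[C:5](C=O)=[CH2:9]>>CC(C)[C@H:2]1[S:8][O:1][C@:5](C)(C=O)[CH2:9]1`. The left-hand partner, `CC(C)/[CH:2]=[S+:8]/[O-:1]`, supplies three of these atoms in a row: C2, S8 and O1. C2 carries one hydrogen and an isopropyl group and is joined to S8 by a double bond. S8 bears a formal positive charge, O1 bears a formal negative charge, and a single bond joins the two. The right-hand partner, `[CH2:9]=[C:5](C)C=O`, supplies the other two atoms, C5 and C9, joined by a double bond. C9 is a methylene end with two hydrogens. C5 carries a methyl group and an aldehyde group, and the aldehyde carbon lies outside the ring of reacting atoms.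

Now look at the ends: C2 and O1 close off the three-atom chain, and C9 and C5 close off the two-atom unit. The labels pair them across: C2 meets C9, and O1 meets C5. Two bonds form, one carbon-carbon and one carbon-oxygen, and none breaks. The product, `CC(C)[C@@H:2]1[CH2:9][C@@:5](C)(C=O)[O:1][S:8]1`, holds a ring of one sulfur, one oxygen and three carbons, with S8 and O1 still neighbours and neither formal charge left. C2 keeps its isopropyl group and hydrogen, C5 keeps its methyl and aldehyde groups, and both are stereocentres as drawn. The saddle point that links these structures is exo, with the aldehyde carbonyl group s-cis to the reacting C5-C9 double bond.

Each number in a solvent rests on single points at the gas-phase geometries, in electronic energy at B3LYP-D3(BJ)/def2-SVP, and is set against the gas phase; the barrier is counted from the complex of the two partners; up to 0.5 kcal/mol counts as about the same. For this ring closure the calculation finds a barrier of 12.1 kcal/mol in the gas phase. In acetonitrile the conductor-like model lowers the barrier by 1.5 kcal/mol and SMD lowers it by 1.9 kcal/mol. In toluene the conductor-like model lowers the barrier by 0.7 kcal/mol and SMD lowers it by 0.9 kcal/mol. Acetonitrile leaves the barrier 0.8 kcal/mol below where toluene leaves it, both in the conductor-like model. The charges are IAO charges.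

The labelled atoms are C2, S8 and O1 of the left-hand partner and C5 and C9 of the right-hand partner, and at them C2-C9 forms, O1-C5 forms, C2-S8 drops to a single bond and C9-C5 drops to a single bond. At the transition state the labelled atoms bear 0.34 e less charge, signs aside, than at the reactant end of the path. In every 100 steps computed alike whose labelled atoms bear over 0.10 e less charge, signs aside, at the transition state, acetonitrile in the conductor-like model lowers the barrier in 31, raises it in 33 and leaves it about the same in 36: this step belongs to the 31 with the lower barrier; in SMD acetonitrile lowers this step's barrier. With the geometries unchanged, a better level, ωB97M-V/def2-TZVP, gives this step a gas-phase barrier of 19.6 kcal/mol.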